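What sits on the reacting atoms? You can read that straight off the drawing: `FC(F)(F)[C:4](=[NH:7])[O:2][CH2:9]/[CH:6]=[CH:3]\c1ccccc1>>FC(F)(F)[C:4]([NH:7][C@H:3](c1ccccc1)[CH:6]=[CH2:9])=[O:2]`.

The step drawn here, read from left to right, is a [3,3]-sigmatropic rearrangement of an allylic imidate to an amide (the Overman type).

Start at C4. It carries the trifluoromethyl group, a single bond to O2 and a double bond to N7, and N7 bears one hydrogen. What lies beyond O2? You meet a methylene carbon, C9, and then C6, which holds one hydrogen and is joined by a double bond to C3. C3 carries the phenyl ring and one hydrogen, and C9 and the phenyl ring are drawn on the same side of that double bond.

Which bonds change? A new bond forms between N7 and C3, and O2-C9 breaks. C4-O2 rises to a double bond and N7-C4 drops to a single bond. C9-C6 rises to a double bond and C6-C3 drops to a single bond.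

What do you find in the product? C4 is now a carbonyl carbon bearing the trifluoromethyl group, and N7 links C4 to C3 and keeps one hydrogen. C3 has four different partners: N7, the phenyl ring, C6 and one hydrogen, and the drawing gives this centre one definite configuration. C6 and C9 make up a vinyl group, with C9 as its methylene end. At the saddle point, the reacting atoms form a ring of six atoms, a chair.

Barriers are heights above the reactant at its lowest located minimum; no structure was relaxed in a solvent model: each such model acts on the gas-phase geometries as they are; the level is B3LYP-D3(BJ)/def2-SVP throughout, and the kind of energy is electronic.

This step's barrier stands at 33.1 kcal/mol in the gas phase and at 29.9 kcal/mol in a conductor-like polarizable continuum model of acetonitrile; that makes a shift of -3.2 kcal/mol.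

Among the steps counted for the class, 395 in all, the shifts centre on a median of -1.9 kcal/mol, with eight of ten inside -3.3 kcal/mol to -0.4 kcal/mol; this step is one of the counted; it lies within that span.

For a further step that belongs to this class, take 1.9 kcal/mol off the value in the gas phase, and the result estimates that step's barrier in the conductor-like model of acetonitrile, plus or minus 1.5 kcal/mol, the farthest that the span runs from its median; no error of a continuum model is in that margin, only the spread of the shift; more than half of the median shift is margin here (1.5 kcal/mol of 1.9 kcal/mol): the direction carries to a further step, the size much less so.

Worked through for this step, 33.1 kcal/mol less 1.9 kcal/mol equals 31.2 kcal/mol; computed in the conductor-like model of acetonitrile, the barrier is 29.9 kcal/mol, and that leaves 1.3 kcal/mol, inside the margin; had nothing been taken off, 3.2 kcal/mol would lie between the two.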